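`C1[CH2:3][CH:4]1[O:6][CH:2]=[O:5]`

The bonds of this fragmentation change within a ring of five atoms: C2, O6, C4, C3 and H2. The reactant is the formate ester `C1[CH2:3][CH:4]1[O:6][CH:2]=[O:5]`, in which the formyl carbon C2 carries H2 and the carbonyl oxygen O5 and is tied through O6 to the ring carbon C4 of a cyclopropane. C3 is one of the two methylene carbons of that small ring. The products are `[O+:5]#[C-:2]` and `C([CH3:3])[CH:4]=[O:6]`, and the whole change can be written as `C1[CH2:3][CH:4]1[O:6][CH:2]=[O:5]>>[O+:5]#[C-:2].C([CH3:3])[CH:4]=[O:6]`.

Reading the two sides against each other gives the list of events. C3-H2 forms. C2-H2 breaks, C4-C3 breaks and C2-O6 breaks. O6-C4 rises to a double bond, and so the former ester oxygen ends as the oxygen of an aldehyde. C2 keeps O5 alone and leaves with it, as C2-O5 rises from a double to a triple bond. The second methylene carbon of the cyclopropane stays bonded to C3 and to C4 throughout, so the three ring carbons end as an open chain.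

Three questions remain open once the structures are read. How high is the barrier? Where along the path does the transition state lie? Do the two bonds that C2 gives up change as a pair or in sequence?

Two conventions are needed for what comes next. In this discussion by bond order is meant the Wiberg bond order in the IAO basis. For the energies, barriers are counted from the minimum at the reactant end of the path; unless something else is named they are given in electronic energy, in the gas phase, at B3LYP-D3(BJ)/def2-SVP.

The path is followed from the reactant end, and the place to look is the hydrogen H2 between its two carbons, along with the ring bond and the ester bond. 26% into the stretch of the path in which the bonds change, the electronic energy at B3LYP-D3(BJ)/def2-SVP in the gas phase stands at 48.4 kcal/mol above the minimum at the reactant end of the path; C3-H2 is 1.74 Å long (bond order 0.14), C2-H2 is 1.16 Å long (0.76), C4-C3 is 1.86 Å long (0.71), C2-O6 is 1.65 Å long (0.72).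

The next matter is the location of the saddle point, and here the calculation shows that the transition state comes at 36% of the stretch of the path in which the bonds change. By a second criterion, judged by how far the bond changes have come, the transition state is central. The climb to it comes out as a 56.3 kcal/mol barrier in electronic energy above the minimum at the reactant end of the path at B3LYP-D3(BJ)/def2-SVP in the gas phase. A single-point evaluation on the same geometry gives a 58.0 kcal/mol barrier in electronic energy above the minimum at the reactant end of the path at ωB97M-V/def2-TZVP//B3LYP-D3(BJ)/def2-SVP in the gas phase.

The formyl carbon is the atom to examine for the third question. The calculation finds that along the path C2-H2 and C2-O6 change together. For the remaining pairs of bonds no sequence is claimed in this discussion.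

What is left to inspect is the product end, where the departing diatomic fragment and the aldehyde can be looked at as separate units and the position of the former H2 on C3 can be checked. 97% into the stretch of the path in which the bonds change, the electronic energy at B3LYP-D3(BJ)/def2-SVP in the gas phase stands at 10.0 kcal/mol above the minimum at the reactant end of the path; C3-H2 is 1.10 Å long (bond order 0.91), C2-H2 is 2.07 Å long (0.04), C4-C3 is 2.29 Å long (0.05), C2-O6 is 2.18 Å long (0.11).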